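Start with what the drawing can vouch for: `COC(=O)[C:5](C(C)=O)=[N+:3]=[N-:4].C[C:9]#[C:2]c1ncco1>>COC(=O)[C@:5]1(C(C)=O)[N:3]=[N:4][C:9](C)=[C:2]1c1ncco1`. The diazo carbon C5 carries an ester group and an acetyl group, and N3 and N4 stand in a chain on it, with N4 at the end. Across from it, the alkyne carbon C2 bears an oxazole ring and C9 bears a methyl group. The step drawn here, read from left to right, is a 1,3-dipolar cycloaddition of a diazo compound to an alkyne. Two bonds form, C5-C2 and N4-C9, and the drawn product has a ring of five atoms, in which C5-N3 drops to a single bond and C2-C9 drops from a triple to a double bond.

What has to be known next? Where the structures come from, to begin with. The saddle point and the minima on both sides were optimised at B3LYP-D3(BJ)/def2-SVP, and every other level here is a single point on those structures. Two questions stay open: how high is the barrier at the geometry's own level, and how far does the number differ from level to level?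

Before any energy is accepted, its terms need stating: unless something else is named, barriers are counted from the complex of the two partners and given in electronic energy, in the gas phase, at B3LYP-D3(BJ)/def2-SVP. For this step the calculation arrives at a 29.5 kcal/mol barrier in electronic energy above the complex of the two partners at B3LYP-D3(BJ)/def2-SVP in the gas phase. And what of the whole path? The computed figure is a reaction energy of -28.1 kcal/mol in electronic energy between the minima at the two ends of the path at B3LYP-D3(BJ)/def2-SVP in the gas phase.

A sceptic now asks what another level says about the same saddle point. The next entry is a 29.5 kcal/mol barrier in electronic energy above the complex of the two partners at B3LYP/6-31G(d)//B3LYP-D3(BJ)/def2-SVP in the gas phase. For the whole path, this comes with a reaction energy of -29.8 kcal/mol in electronic energy between the minima at the two ends of the path at B3LYP/6-31G(d)//B3LYP-D3(BJ)/def2-SVP in the gas phase. How large is the shift against the reference? From B3LYP-D3(BJ)/def2-SVP to B3LYP/6-31G(d)//B3LYP-D3(BJ)/def2-SVP the barrier, counted from the complex of the two partners, moves by 0.0 kcal/mol: the two values count as about the same; both barriers are in electronic energy in the gas phase.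

The same test goes to a level of another name. Here the calculation yields a 33.4 kcal/mol barrier in electronic energy above the complex of the two partners at M06-2X/6-311+G(d,p)//B3LYP-D3(BJ)/def2-SVP in the gas phase. The two ends of the path then stand at a reaction energy of -28.9 kcal/mol in electronic energy between the minima at the two ends of the path at M06-2X/6-311+G(d,p)//B3LYP-D3(BJ)/def2-SVP in the gas phase. What is the shift this time? With B3LYP-D3(BJ)/def2-SVP as the reference, M06-2X/6-311+G(d,p)//B3LYP-D3(BJ)/def2-SVP gives a barrier, counted from the complex of the two partners, that is 3.9 kcal/mol higher, in electronic energy in the gas phase.

One level remains to be checked. It brings a 33.4 kcal/mol barrier in electronic energy above the complex of the two partners at ωB97X-D/6-311+G(d,p)//B3LYP-D3(BJ)/def2-SVP in the gas phase. Its figure for the whole path is a reaction energy of -31.8 kcal/mol in electronic energy between the minima at the two ends of the path at ωB97X-D/6-311+G(d,p)//B3LYP-D3(BJ)/def2-SVP in the gas phase. And against the reference? With B3LYP-D3(BJ)/def2-SVP as the reference, ωB97X-D/6-311+G(d,p)//B3LYP-D3(BJ)/def2-SVP gives a barrier, counted from the complex of the two partners, that is 3.9 kcal/mol higher, in electronic energy in the gas phase.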